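I start with what is drawn. The diene is `CO[c:4]1[cH:7][cH:3]o[cH:8]1`, a five-membered ring with one oxygen in it. C3 and C8 flank that ring oxygen. C4 carries a methoxy group, and C7 carries only hydrogen. The partner is `COC[CH:2]=[O:5]`, an aldehyde whose carbonyl carbon C2 bears a methoxymethyl arm. In the product `COC[C@@H:2]1[C@H:3]2O[C@H:8]([C:4](OC)=[CH:7]2)[O:5]1` the C3-C2 bond forms and the C8-O5 bond forms. C7-C4 rises to a double bond. C2-O5 drops to a single bond. At the saddle point the reacting atoms make a ring of six atoms, and the approach is endo.

Now the outlook from the structures alone. The forecaster reasoned that the ring gives up its cyclic stabilisation in the adduct. It reasoned that trading a carbonyl pi bond for a carbon-oxygen single bond should pay back poorly. The forecaster expected a small release of energy for that reason. The forecaster mistakenly thought the methoxy group on C4 would push electrons toward C3 and so ease the attack on C2, though that group in fact pushes them toward C8. It judged the aldehyde to be a weak electrophile, so the climb should stay clearly felt.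

I need a convention before any energy: unless something else is named, an energy here is an electronic energy at ωB97M-V/def2-TZVP on geometries from B3LYP-D3(BJ)/def2-SVP in the gas phase, and a barrier is counted from the separated molecules. With that fixed, the saddle point stands as a 21.2 kcal/mol barrier in electronic energy above the separated molecules at ωB97M-V/def2-TZVP//B3LYP-D3(BJ)/def2-SVP in the gas phase. On the height of the climb, the blind forecast of 25.0 kcal/mol for the barrier in electronic energy above the separated molecules at ωB97M-V/def2-TZVP//B3LYP-D3(BJ)/def2-SVP in the gas phase lies 3.8 kcal/mol over the calculated value. The product side comes next, with a reaction energy of -6.4 kcal/mol in electronic energy between the separate, relaxed molecules of the two sides at ωB97M-V/def2-TZVP//B3LYP-D3(BJ)/def2-SVP in the gas phase. The blind forecast of -7.0 kcal/mol for the reaction energy in electronic energy between the separate, relaxed molecules of the two sides at ωB97M-V/def2-TZVP//B3LYP-D3(BJ)/def2-SVP in the gas phase lies 0.6 kcal/mol under the calculated value and counts as a hit.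

I go on through the kinds of energy. Vibrations come in: going from electronic energy to electronic energy with zero-point energy at B3LYP-D3(BJ)/def2-SVP in the gas phase raises the barrier, counted from the separated molecules, by 1.9 kcal/mol. The thermal step is next, where going from electronic energy to enthalpy at B3LYP-D3(BJ)/def2-SVP in the gas phase raises the barrier, counted from the separated molecules, by 1.1 kcal/mol. The free energy of activation is the free energy of the saddle point minus that of the chosen starting point, thermal and entropic terms included. I take the harmonic version and find a 36.0 kcal/mol barrier in free energy (harmonic, 1 atm) above the separated molecules at ωB97M-V/def2-TZVP//B3LYP-D3(BJ)/def2-SVP in the gas phase. I change the standard state and obtain a 34.1 kcal/mol barrier in free energy (harmonic, 1 M) above the separated molecules at ωB97M-V/def2-TZVP//B3LYP-D3(BJ)/def2-SVP in the gas phase. I treat the low modes after Grimme and arrive at a 34.9 kcal/mol barrier in free energy (low modes after Grimme, 1 M) above the separated molecules at ωB97M-V/def2-TZVP//B3LYP-D3(BJ)/def2-SVP in the gas phase.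

From where do I count? The two partners can form a complex, and that is a second zero. Counting from it, I get a 27.5 kcal/mol barrier in electronic energy above the complex of the two partners at ωB97M-V/def2-TZVP//B3LYP-D3(BJ)/def2-SVP in the gas phase. In free energy the same zero gives a 31.1 kcal/mol barrier in free energy (harmonic, 1 M) above the complex of the two partners at ωB97M-V/def2-TZVP//B3LYP-D3(BJ)/def2-SVP in the gas phase. At the level of the geometries, counted from the complex of the two partners the barrier in electronic energy at B3LYP-D3(BJ)/def2-SVP in the gas phase is 8.4 kcal/mol higher than counted from the separated molecules. Keep basis-set superposition in mind: with a double-zeta basis, partners that sit close use each other's basis functions, so the complex and the saddle point both come out a few kcal/mol too low relative to the separated molecules.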